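Look at the reaction as drawn, and start with what sits on the reacting atoms: `Clc1ccc([N:8]=[N+:2]=[N-:5])cc1.O=[N+]([O-])[CH:4]=[CH2:1]>>O=[N+]([O-])[C@@H:4]1[N:8](c2ccc(Cl)cc2)[N:2]=[N:5][CH2:1]1`. The step drawn here, read from left to right, is a 1,3-dipolar cycloaddition of an azide to an alkene.

What do you have on the left? One molecule is an azide, a chain of three nitrogens, N8, N2 and N5. N8 is bonded to a benzene ring that carries chlorine para to it, N2 bears the formal plus charge, and N5, at the open end of the chain, bears the formal minus charge. The other molecule is nitroethene. Which of its carbons carries the nitro group? C4 does, along with one hydrogen, while C1, at the other end of the double bond, is a methylene end with two hydrogens.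

Which bonds have to form? You need two: N8-C4, joining the nitrogen with the aryl ring to the carbon with the nitro group, and N5-C1, joining the end nitrogen to the methylene carbon. What becomes of the multiple bonds? C4-C1 drops to a single bond, and N8-N2 drops to a single bond. N5-N2 is drawn as a double bond in the product, with no formal charge left on N2 or N5. And what do you get? A five-membered ring of C4, N8, N2, N5 and C1, with C4 drawn as a stereocentre.

The geometries are those optimised in the gas phase, and a solvent model enters by single-point energies on them; a barrier is counted from the separated molecules; every barrier here is an electronic energy at B3LYP-D3(BJ)/def2-SVP. For this step the calculation gives a barrier of 12.5 kcal/mol in a conductor-like polarizable continuum model of acetonitrile and of 11.0 kcal/mol in the SMD (solvation model based on density) continuum model of acetonitrile: the change of model shifts the barrier by -1.5 kcal/mol. With 647 steps of this class counted, the barrier shifts by a median of -1.4 kcal/mol, in eight of ten steps by -1.7 kcal/mol to -1.0 kcal/mol; this step, itself counted, lies within that span. As for a further step of this class, take 1.4 kcal/mol off the value in the conductor-like model of acetonitrile, and the result estimates that step's barrier in the SMD model of acetonitrile; that estimate has a margin of 0.4 kcal/mol, the span's greatest distance from the median; the margin speaks of the shift alone and leaves open whether either model is right. For the step at hand, 12.5 kcal/mol less 1.4 kcal/mol gives 11.1 kcal/mol; in the SMD model of acetonitrile the calculation finds 11.0 kcal/mol, and that leaves 0.1 kcal/mol, inside the margin; with nothing taken off the gap would be 1.5 kcal/mol.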